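The forecaster could see the two drawn molecules, the list of bonds that change, and the method to be used. It could see no energy, no distance and no bond order from the calculation. To fix the names, partner A is `[CH2:2]=[N+:1]=[N-:5]`, which bears N1, C2 and N5, and partner B is `[CH2:6]=[C:9](C)C=O`, which bears C6 and C9. In the drawn product C2 is joined to C9, the alkene carbon that carries the methyl group and the formyl group, and N5 is joined to C6, the methylene end of the alkene. C2-C9 forms and N5-C6 forms, so a five-membered ring closes, and it keeps a nitrogen-nitrogen double bond.

The forecaster reasoned that both new bonds would be made in a single passage over one transition state. It thought that this sense of addition should be the less natural one for the pair. To the forecaster, C6 was the more electron-poor and more open carbon, and it argued that pairing C6 with the nitrogen end of the dipole would give weaker orbital matching. It also expected the methyl group on C9 to press on the carbon-carbon contact. From this the forecaster concluded that the barrier should lie above what the usual sense of addition would cost. The forecaster assumed a strongly exothermic reaction, and it inferred that the transition state would be early with both new bonds still long. It expected the carbon-carbon contact to be the shorter of the two, with the nitrogen-carbon contact only slightly longer.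

Now to the optimised saddle point, where the reacting atoms form a ring of five atoms and the formyl group is s-trans to the reacting double bond beside it. The carbon-carbon contact there shows a C2-C9 distance of 2.27 Å at the transition state, against a C2-C9 distance of 1.55 Å at the product end of the path. The blind forecast of 2.30 Å for C2-C9 at the transition state came out 0.03 Å too long, which counts as a hit. For the other contact the calculation finds an N5-C6 distance of 2.15 Å, and the finished bond has an N5-C6 distance of 1.48 Å at the product end of the path. On this second distance, the blind forecast of 2.40 Å for N5-C6 at the transition state came out 0.25 Å too long. The guess that the carbon-carbon contact would be the shorter one did not hold.

How far have the bonds come at that point? A word on definitions: bond orders are Wiberg bond orders in the IAO basis and charges are IAO charges, at B3LYP-D3(BJ)/def2-SVP. By that measure C2-C9 has made 33% of its change in bond order at the transition state, and N5-C6 has made 38% of its change in bond order. Over the pair, on average the two forming bonds stand at 35% of their change in bond order. As for the place of the saddle point on the path, the blind forecast that the transition state would be early holds: this is an early transition state.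

What remains is the height of the climb. For the energies, the level is ωB97M-V/def2-TZVP//B3LYP-D3(BJ)/def2-SVP in the gas phase and the energies are given in electronic energy, unless something else is named; a barrier is counted from the separated molecules. The geometry method by itself yields a barrier of 11.8 kcal/mol in electronic energy above the separated molecules at B3LYP-D3(BJ)/def2-SVP in the gas phase. Its make-up is also available: the 20.9 kcal/mol of electronic energy to distort partner A, the 8.0 kcal/mol of electronic energy to distort partner B and the electronic interaction energy of -17.1 kcal/mol between them add up to the barrier of 11.8 kcal/mol in electronic energy above the separated molecules at B3LYP-D3(BJ)/def2-SVP in the gas phase. The overall change comes out as a -34.7 kcal/mol reaction energy in electronic energy between the separate, relaxed molecules of the two sides at ωB97M-V/def2-TZVP//B3LYP-D3(BJ)/def2-SVP in the gas phase. The refined single-point energies put the saddle point at a barrier of 15.2 kcal/mol in electronic energy above the separated molecules at ωB97M-V/def2-TZVP//B3LYP-D3(BJ)/def2-SVP in the gas phase. Against that number, the blind forecast of 14.0 kcal/mol for the barrier in electronic energy above the separated molecules at ωB97M-V/def2-TZVP//B3LYP-D3(BJ)/def2-SVP in the gas phase came out 1.2 kcal/mol too low, which counts as a hit.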